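`c1cc([C:8]#[N+:1][S-:6])ccc1C1CC1.Cl[C:2]#[CH:9]`

What does putting bromine in place of chlorine on the alkyne carbon C2 do to the barrier and to the transition state of this ring closure?

The chloro member is `c1cc([C:8]#[N+:1][S-:6])ccc1C1CC1.Cl[C:2]#[CH:9]>>Cl[c:2]1[c:8](-c2ccc(C3CC3)cc2)[n:1][s:6][cH:9]1`. In both members `[S-:6][N+:1]#[C:8]c1ccc(C2CC2)cc1` is the one partner; the other is `[CH:9]#[C:2]Cl` in the chloro member and `[CH:9]#[C:2]Br` in the bromo member. Atoms C8, N1 and S6 belong to the first partner, and C8 carries the cyclopropyl-substituted benzene ring. Atoms C2 and C9 belong to the alkyne, where C9 carries hydrogen and C2 the halogen. Two bonds form, C8-C2 and S6-C9, while C8-N1 and C2-C9, both triple as drawn, end as bonds of the new ring.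

The group that varies therefore stands directly on a reacting atom: C2 gains a bond to C8. Its neighbour C9 is the carbon that gains the bond to S6. Three questions are open. Does the barrier respond to the halogen? Does either new bond come along differently from the other? What charge does C2 carry at the saddle point?

For the energies, the level is ωB97M-V/def2-TZVP//B3LYP-D3(BJ)/def2-SVP in the gas phase and the energies are given in electronic energy, unless something else is named; a barrier is counted from the separated molecules. From the chloro member to the bromo member the barrier in electronic energy above the separated molecules at ωB97M-V/def2-TZVP//B3LYP-D3(BJ)/def2-SVP in the gas phase goes down by 1.3 kcal/mol, from 12.5 kcal/mol to 11.2 kcal/mol.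

Now the transition state of each member, beginning with C8-C2, the new bond at the halogen-bearing carbon, and its partner S6-C9. The charges are IAO charges and the bond orders are of Wiberg's kind, in the IAO basis, at B3LYP-D3(BJ)/def2-SVP. At the transition state of the chloro member, S6-C9 and C8-C2 are about equally far along, and at the transition state of the bromo member, S6-C9 and C8-C2 are about equally far along. As for the place on the path, the transition state is early in both members.

What about the atom that holds the halogen? The charge on C2 at the transition state of the bromo member, -0.22 e, is more negative than that at the transition state of the chloro member, -0.16 e.

How do the other reacting atoms and the overall progress of the bonds compare? The two members are about the same in the mean share of their change in bond order that the two forming bonds have made, the charge on C8, the charge on S6, the charge on C9 and the synchronicity, all at the transition state.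

Where does the step end? Both members arrive at a five-membered ring that holds sulfur and nitrogen side by side, with the halogen kept on its carbon. The reaction energy in electronic energy between the separate, relaxed molecules of the two sides at ωB97M-V/def2-TZVP//B3LYP-D3(BJ)/def2-SVP in the gas phase for the chloro member, -89.6 kcal/mol, and that for the bromo member, -89.2 kcal/mol, are about the same.

Last comes the pair of barriers at the level of the geometry optimisation, where the barrier in electronic energy above the separated molecules at B3LYP-D3(BJ)/def2-SVP in the gas phase for the chloro member, 8.6 kcal/mol, and that for the bromo member, 7.7 kcal/mol, are about the same.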